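Every bond survives this step, and each molecule ends as the same drawing from which it started. The molecules are `CC(C)Cc1c[c:6]([c:3](-[c:7]2[cH:4]ccc[c:2]2[O:1]C)[c:8]([nH]1)=[O:5])O`, case A, and `C[O:12][c:13]1ccc[cH:17][c:11]1-[n:10]1[c:9]([NH:14]c2c(cccc2)OC)nc2n(-c3ccc(cc3)OC)c(=S)sc2[c:16]1=[O:18]`, case B. Each shows a turn about the bond that joins two aromatic rings, through the plane. In both, the axis joins a benzene ring to a six-membered ring that holds nitrogen and a carbonyl group. They part at the axis itself: in case A it links carbon to carbon, whereas in case B its ring end is a nitrogen atom. Both energies and geometries come from a neural network potential, OrbMol v2. The estimate proceeds in three moves: name the four atoms flanking each axis, pair them as they meet in the plane, then read what each pair carries.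

In case A, C3 sits in its ring between C6 and C8, and C7 sits between C2 and C4. Next to the axis of case A, C2 bears a methoxy group, C4 bears a hydrogen, C6 bears a hydroxy group and C8 bears a carbonyl oxygen. In the flat form of case A C2 lines up with C8, and C4 with C6. One pairing therefore sets oxygen against oxygen. The twist about C7-C3 of case A moves from about 65° through 8° at the top to about 70°. At the top, where C2 of case A meets C8, O1···O5 is down to 2.53 Å. O1-C2 of case A turns as well on the way. Gas-phase electronic energy is meant, counted from the first minimum. What does this turn cost? The answer is a climb of 21.6 kcal/mol to the saddle point for case A. One starting conformer of each molecule was followed. The step of case A ends 2.9 kcal/mol above its start. The potential imitates ωB97M-V in def2-TZVPD.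

In case B, N10 sits in its ring between C9 and C16, and C11 sits between C13 and C17. Around N10-C11 of case B, C16 bears a carbonyl oxygen, C9 bears a nitrogen substituent, C17 bears a hydrogen and C13 bears a methoxy group. Going through the plane brings C9 of case B past C17 and C16 past C13. Here, too, one pairing sets oxygen against oxygen, while the other brings an attached nitrogen to a ring hydrogen. The twist of one ring against the other of case B goes from about 70° at the outset to 10° at the top and to about 70° at the finish. The torsion C9-N10-C11-C13 of case B is -174° at the top. Where C9 of case B passes C17, the nearest approach is N14···H17 at 2.27 Å. Where C16 of case B passes C13, the nearest approach is O18···O12 at 2.54 Å. N10-C11 of case B is 1.44 Å at all three points. The angle N10-C11-C17 of case B moves from 120° through 120° at the top to 121°. The calculation gives a climb of 28.3 kcal/mol to the saddle point for case B. The end of case B lies at 0.7 kcal/mol against the start, which counts as level. One transition state was found in each molecule, and others may exist. Set side by side, the two climbs compare directly. From case A to case B the barrier goes up by 6.7 kcal/mol. Case A carries a branched alkyl chain on its ring, while case B carries a fused five-membered ring and two further methoxy-bearing benzene rings. These molecules differ in more than the groups next to the axis.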